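Notes to self on the methyl shift in `C[C-]=[N+]=C(N)CC`. With labels the step is `C[C-:8]=[N+:6]=[C:4](N)[CH2:9][CH3:1]>>C[C:8](=[N:6][C:4](N)=[CH2:9])[CH3:1]`.

Start with what sits where. C8 carries the formal negative charge and one methyl group, and it is joined to N6, which carries the formal positive charge. N6 is drawn with a double bond on each side, one to C8 and one to C4. C4 bears an amino group and an ethyl group; the ethyl group is the methylene C9 plus the terminal methyl C1. In the product `[CH2:9]=[C:4](N)[N:6]=[C:8](C)[CH3:1]` both formal charges are gone. C8 now holds two methyl groups and keeps its double bond to N6, and C9 has become a terminal methylene carbon.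

Which bonds have to change to get there? C1-C9 breaks, so the methyl carbon leaves the ethyl group. C1-C8 forms, which puts that methyl on the carbon that was drawn as the carbanion. C4-C9 rises to a double bond. C4-N6 drops to a single bond. Everything happens inside one molecule, and the amino group on C4 and the methyl already on C8 are carried along unchanged.

The saddle point and the minima on both sides of it were optimised at B3LYP-D3(BJ)/def2-SVP in the gas phase. All other levels here are single points on those structures. The open questions: how high is the barrier for moving a whole methyl group from C9 to C8? What does each of the other levels give for it? And what is the reaction energy at each level?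

Convention before any energy: barriers are counted from the minimum at the reactant end of the path; unless something else is named they are given in electronic energy, in the gas phase, at B3LYP-D3(BJ)/def2-SVP.

Barriers, taking the smaller basis set ahead of the larger one. In the calculation, with the saddle point and the minima on both sides kept as optimised at B3LYP-D3(BJ)/def2-SVP, the barrier in electronic energy above the minimum at the reactant end of the path in the gas phase comes to 57.3 kcal/mol at B3LYP-D3(BJ)/def2-SVP, 58.7 kcal/mol at B3LYP/def2-SVP, 59.8 kcal/mol at M06-2X/def2-TZVP and 58.6 kcal/mol at ωB97M-V/def2-TZVP.

Reaction energies next, same order of levels. The geometry's own level yields a reaction energy in electronic energy between the minima at the two ends of the path at B3LYP-D3(BJ)/def2-SVP in the gas phase that comes to -29.4 kcal/mol. Leaving the dispersion term out leads to a reaction energy in electronic energy between the minima at the two ends of the path at B3LYP/def2-SVP//B3LYP-D3(BJ)/def2-SVP in the gas phase that comes to -28.4 kcal/mol. The next single point comes out as a reaction energy in electronic energy between the minima at the two ends of the path at M06-2X/def2-TZVP//B3LYP-D3(BJ)/def2-SVP in the gas phase that comes to -32.6 kcal/mol. The remaining one has a reaction energy in electronic energy between the minima at the two ends of the path at ωB97M-V/def2-TZVP//B3LYP-D3(BJ)/def2-SVP in the gas phase that comes to -33.3 kcal/mol.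

Now the shifts in the barrier against the geometry's own level, again in that order. Going from B3LYP-D3(BJ)/def2-SVP to B3LYP/def2-SVP//B3LYP-D3(BJ)/def2-SVP, in electronic energy in the gas phase, raises the barrier, counted from the minimum at the reactant end of the path, by 1.4 kcal/mol. Going from B3LYP-D3(BJ)/def2-SVP to M06-2X/def2-TZVP//B3LYP-D3(BJ)/def2-SVP, in electronic energy in the gas phase, raises the barrier, counted from the minimum at the reactant end of the path, by 2.5 kcal/mol. Going from B3LYP-D3(BJ)/def2-SVP to ωB97M-V/def2-TZVP//B3LYP-D3(BJ)/def2-SVP, in electronic energy in the gas phase, raises the barrier, counted from the minimum at the reactant end of the path, by 1.3 kcal/mol.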